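`COC(=O)[C:3](C(C)=O)=[N+:1]=[N-:5].C/[CH:8]=[CH:7]\C=O`

I start with what is drawn on the reacting atoms. C3 is the diazo carbon. It carries an ester group and an acetyl group, and it is bonded to N1. N5 is the terminal nitrogen. C7 carries a formyl group. C8 carries a methyl group. C7 and C8 share a double bond.

I write the step out: `COC(=O)[C:3](C(C)=O)=[N+:1]=[N-:5].C/[CH:8]=[CH:7]\C=O>>COC(=O)[C@@:3]1(C(C)=O)[N:1]=[N:5][C@H:8](C)[C@@H:7]1C=O`.

The step drawn here, read from left to right, is a 1,3-dipolar cycloaddition of a diazo compound to an alkene.

I read off the changes. C3-C7 forms. N5-C8 forms. C3-N1 drops to a single bond, and C7-C8 drops to a single bond. The product ring holds five atoms.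

How hard should this be? The forecaster reasoned that the ester group and the acetyl group would drain electron density from the dipole. It reasoned that the formyl group would leave the alkene electron-poor too. The forecaster expected an unfavourable frontier-orbital match in either direction. The barrier should then sit above that of a simple diazoalkane adding to an unactivated alkene. The methyl group on C8 should push it up further.

And the energy of the whole step? The forecaster reasoned that trading two pi bonds for two sigma bonds would be strongly exothermic. Two acyl substituents stabilise a diazo group and make its loss less favourable, but the forecaster mistakenly reasoned that losing such a group should help as well. The forecaster expected the quaternary carbon beside the formyl-bearing carbon to pay some of this back.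

Now I commit to a convention. Unless something else is named, an energy here is an electronic energy at ωB97M-V/def2-TZVP on geometries from B3LYP-D3(BJ)/def2-SVP in the gas phase and a barrier is counted from the separated molecules.

The calculation finds a 22.4 kcal/mol barrier at ωB97M-V/def2-TZVP//B3LYP-D3(BJ)/def2-SVP in the gas phase, in electronic energy, above the separated molecules.

The blind forecast of 18.0 kcal/mol for the barrier in electronic energy above the separated molecules at ωB97M-V/def2-TZVP//B3LYP-D3(BJ)/def2-SVP in the gas phase lies 4.4 kcal/mol under the calculated value.

I keep the saddle point and change the kind of energy. Zero-point energy comes next, with a 23.6 kcal/mol barrier at ωB97M-V/def2-TZVP//B3LYP-D3(BJ)/def2-SVP in the gas phase, in electronic energy with zero-point energy, above the separated molecules.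

The enthalpy of activation is the heat content of the saddle point minus that of the separated starting molecules.

My next stop is a 23.0 kcal/mol barrier at ωB97M-V/def2-TZVP//B3LYP-D3(BJ)/def2-SVP in the gas phase, in enthalpy, above the separated molecules.

Then I reach a 37.1 kcal/mol barrier at ωB97M-V/def2-TZVP//B3LYP-D3(BJ)/def2-SVP in the gas phase, in free energy (harmonic, 1 atm), above the separated molecules.

Low modes are the next switch, and I note a 37.9 kcal/mol barrier at ωB97M-V/def2-TZVP//B3LYP-D3(BJ)/def2-SVP in the gas phase, in free energy (low modes after Grimme, 1 atm), above the separated molecules.

The standard state is the last switch. Here I have a 35.3 kcal/mol barrier at ωB97M-V/def2-TZVP//B3LYP-D3(BJ)/def2-SVP in the gas phase, in free energy (harmonic, 1 M), above the separated molecules, and beside it a 36.0 kcal/mol barrier at ωB97M-V/def2-TZVP//B3LYP-D3(BJ)/def2-SVP in the gas phase, in free energy (low modes after Grimme, 1 M), above the separated molecules.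

Now I hold the geometries still and change the level. One set of structures, the saddle point and the minima on both sides as optimised at B3LYP-D3(BJ)/def2-SVP, gives a barrier in electronic energy above the separated molecules in the gas phase of 18.2 kcal/mol at B3LYP-D3(BJ)/def2-SVP, 16.4 kcal/mol at B3LYP-D3(BJ)/6-31G(d), 22.0 kcal/mol at B3LYP-D3(BJ)/def2-TZVP, 19.6 kcal/mol at M06-2X/6-31G(d) and 22.4 kcal/mol at ωB97M-V/def2-TZVP.

I take the shifts in turn. From B3LYP-D3(BJ)/def2-SVP to B3LYP-D3(BJ)/6-31G(d)//B3LYP-D3(BJ)/def2-SVP the barrier, counted from the separated molecules, falls by 1.8 kcal/mol; both barriers are in electronic energy in the gas phase.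

Next, from B3LYP-D3(BJ)/def2-SVP to B3LYP-D3(BJ)/def2-TZVP//B3LYP-D3(BJ)/def2-SVP the barrier, counted from the separated molecules, rises by 3.8 kcal/mol; both barriers are in electronic energy in the gas phase.

Then from B3LYP-D3(BJ)/def2-SVP to M06-2X/6-31G(d)//B3LYP-D3(BJ)/def2-SVP the barrier, counted from the separated molecules, rises by 1.4 kcal/mol; both barriers are in electronic energy in the gas phase.

Where does the step lead?

I get a reaction energy of -10.8 kcal/mol at ωB97M-V/def2-TZVP//B3LYP-D3(BJ)/def2-SVP in the gas phase, in electronic energy, between the minima at the two ends of the path.

I also get a reaction energy of -1.5 kcal/mol at B3LYP-D3(BJ)/def2-SVP in the gas phase, in electronic energy, between the minima at the two ends of the path.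

The calculation closes with a reaction energy of -22.0 kcal/mol at ωB97M-V/def2-TZVP//B3LYP-D3(BJ)/def2-SVP in the gas phase, in electronic energy, between the separate, relaxed molecules of the two sides.

The blind forecast of -33.0 kcal/mol for the reaction energy in electronic energy between the separate, relaxed molecules of the two sides at ωB97M-V/def2-TZVP//B3LYP-D3(BJ)/def2-SVP in the gas phase lies 11.0 kcal/mol under the calculated value.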